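Start at the reactant end of the path, with two separate molecules and every bond still as drawn on the left: `CC[C:9](C)=[C:8]=O.C[C:3]1=[CH:1]C1>>CC[C@:9]1(C)[C:8](=O)[C@H:1]2C[C@@:3]12C`. As drawn, from left to right, this step is a [2+2] cycloaddition of a ketene with an alkene to a cyclobutanone.

Take the left partner. `CC[C:9](C)=[C:8]=O` is the ketene: its two cumulated double bonds run from C9 through C8 to the oxygen. C8 carries just that oxygen and C9. C9 carries two alkyl groups, an ethyl and a methyl, and no hydrogen. The right partner, `C[C:3]1=[CH:1]C1`, is the alkene, and here it is a cyclopropene: a three-membered ring with the double bond between C1 and C3 and a methylene carbon closing the ring. C3 bears a methyl group. C1 bears one hydrogen. Each partner therefore has two distinct reacting ends: the ketene has the dialkyl carbon C9 and the oxygen-bearing carbon C8, and the alkene has the methyl-bearing C3 and the hydrogen-bearing C1.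

Now the pairing, as drawn. C9-C3 forms, joining the carbon with the ethyl and methyl groups to the ring carbon with the methyl group. C8-C1 forms, joining the carbon that holds the oxygen to the ring carbon that holds the hydrogen. Two bonds form and none breaks outright. C9-C8 drops to a single bond, and C1-C3 drops to a single bond.

The product is `CC[C@:9]1(C)[C:8](=O)[C@H:1]2C[C@:3]21C`. Walk around its new four-membered ring: C9, C8, C1, C3, and back to C9. C8 is now a ketone carbon, flanked by C9 and C1. C9 has four carbon neighbours: the ethyl group, the methyl group, C8 and C3. C3 also has four: its methyl group, the methylene carbon, C1 and C9. C1 keeps its hydrogen and is bonded to C8, C3 and the methylene carbon. The three-membered ring survives, so it now shares the edge C1-C3 with the four-membered ring. The drawing marks three stereocentres, at C9, C1 and C3. Two distances are the ones to watch along the path: C9-C3 and C8-C1.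

At B3LYP-D3(BJ)/def2-SVP in the gas phase: electronic energies, counted from the complex of the two partners; a bond's progress is the share made of its change in Wiberg bond order between the path's two ends. 23.8 kcal/mol is the barrier, -48.6 kcal/mol the reaction energy. The saddle point in numbers: C9-C3 3.13 Å (bond order 0.11) and C8-C1 1.85 Å (bond order 0.47). On the mean the two forming bonds have come 29% of their way at the saddle point; the 53 steps of its class computed alike show a median of 41%, eight of ten between 26% and 49%: this step lies inside that span. Up to a reaction energy of -28.4 kcal/mol, their median, these steps make up the more downhill half, with saddle points at a median of 30%; the other half at 47%: in this class the bonds have come less far at the saddle points of the more downhill steps; this step is of the more downhill half. Its class beside two others computed alike, in the order of their median reaction energies; each gives that median and the median of how far the bonds have come at the saddle points: a diimide reduction of an alkyne, 67 steps: -89.5 kcal/mol, 15%; this step's class, 53 steps: -28.4 kcal/mol, 41%; an electrocyclic ring opening of a cyclobutenone to a vinylketene, 632 steps: -1.5 kcal/mol, 59%. Of every 100 steps of this step's class 0 have the bond in C9-C3's place further along at the saddle point, 100 the one in C8-C1's place, and in 0 the two are level or no call can be made; in this step C8-C1 is the further along.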